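Notes to self, reading the groups at the reacting atoms straight off the drawing: `C[C:3](=[O:8])[CH:1]=[C:4]=[O:7].C[C:2](c1c(F)c(F)c(F)c(F)c1F)=[O:5]>>C[C:3]1=[CH:1][C:4](=[O:7])[O:5][C@@:2](C)(c2c(F)c(F)c(F)c(F)c2F)[O:8]1`. The step drawn here, read from left to right, is a [4+2] cycloaddition of an alpha-oxoketene with a carbonyl compound to a 1,3-dioxin-4-one.

The left side holds two molecules. The oxoketene, `C[C:3](=[O:8])[CH:1]=[C:4]=[O:7]`, has the chain O8, C3, C1, C4, whose two ends are the reacting atoms: the ketone oxygen O8 at one end and the ketene carbon C4 at the other. A methyl group sits on C3, next to O8, and the ketene oxygen O7 sits on C4. C1, between C3 and C4, is a plain carbon with one hydrogen. The second molecule, `C[C:2](=[O:5])c1c(F)c(F)c(F)c(F)c1F`, is an aryl ketone with O5 as its carbonyl oxygen. Its carbonyl carbon C2 carries a methyl group and a pentafluorophenyl ring.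

The right side is one molecule, `C[C:3]1=[CH:1][C:4](=[O:7])[O:5][C@@:2](C)(c2c(F)c(F)c(F)c(F)c2F)[O:8]1`, with a six-membered ring that holds two oxygens. Two bonds form: O8-C2 and C4-O5. The drawing shows no pair of atoms coming apart. C2-O5 drops to a single bond, and O8-C3 drops to a single bond as well. C1-C4 drops to a single bond too, and C3-C1 rises to a double bond. C4, the ketene carbon on the left, is a lactone carbonyl carbon on the right, with O5 as its ring oxygen. C2 now bears the two ring oxygens O5 and O8 and is drawn as a stereocentre with one defined configuration.

The geometries, the harmonic frequencies and the energies all come from one level, B3LYP-D3(BJ)/def2-SVP in the gas phase; in this class two molecules become one; both reaction energies are taken between the separate, relaxed molecules of the two sides, the reactant side's energy being taken off the product side's; each species counts as an ideal gas at 1 atm, 298.15 K. This step's reaction energy: -29.3 kcal/mol in electronic energy, -9.3 kcal/mol in free energy; the correction is +20.0 kcal/mol. The entropy term alone comes to +16.8 kcal/mol: the product is one molecule where two moved and turned freely, and that motion is now vibration; zero-point energy and thermal enthalpy make up the other +3.2 kcal/mol of the correction. Over 22,021 computed steps of every class in which two molecules become one (up to 28 non-hydrogen atoms), the median of the corrections is +18.1 kcal/mol and four in five fall between +16.1 kcal/mol and +19.7 kcal/mol; where no class is known, add 18.1 kcal/mol to the electronic reaction energy and keep a margin of 2.0 kcal/mol. The margin is too narrow for some kinds of joining, though, whose correction is only about 15 kcal/mol. Among 473 counted steps of this class the median correction is +19.7 kcal/mol; +18.8 kcal/mol to +20.5 kcal/mol holds four in five; this step's own correction lies inside that range. On a further step of the class the estimate of the reaction energy in free energy is its electronic reaction energy plus 19.7 kcal/mol, give or take 0.9 kcal/mol, as far as that range reaches from the median; the two margins come from how far the corrections scatter; the error of the level itself is in neither. Worked on this step, the rule by the count of molecules gives -11.2 kcal/mol; computed: -9.3 kcal/mol; 1.9 kcal/mol apart, inside the count's margin of 2.0 kcal/mol. The class's rule yields -29.3 kcal/mol plus 19.7 kcal/mol, that is -9.6 kcal/mol, and leaves 0.3 kcal/mol to the computed -9.3 kcal/mol: inside the class's margin of 0.9 kcal/mol; on this step the class's rule is the closer of the two.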